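`CO[C:2](=[S:9])[O:1][c:3]1ccccc1>>CO[C:2]([S:9][c:3]1ccccc1)=[O:1]`

`CO[C:2](=[S:9])[O:1][c:3]1ccc(-c2cccnc2)cc1>>CO[C:2]([S:9][c:3]1ccc(-c2cccnc2)cc1)=[O:1]`

One class holds both reactions shown: taken from left to right as drawn, either one is a 1,3 shift of an aryl group from oxygen to sulfur in O-aryl thiono compounds.

Both reactions share a methoxy group on C2 and the same four labelled atoms, O1, C2, S9 and C3, with the same bond changes among them. On the left-hand side of the hydrogen member stands a thiocarbonyl compound whose phenyl ring is held through oxygen. On its right-hand side stands an isomer, a carbonyl compound whose phenyl ring is held through sulfur. The 3-pyridyl member has the same two kinds of compound on its two sides, with a biaryl unit in place of the phenyl ring. In both reactions, the right-hand side has a new bond, C3-S9, and C3-O1 is gone. Between the same atoms, O1-C2 rises to a double bond and C2-S9 drops to a single bond.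

The one group changed stands on the benzene ring, at the carbon para to C3. The hydrogen member has a hydrogen atom at that carbon. The 3-pyridyl member has a 3-pyridyl group there, a six-membered ring with one nitrogen atom, joined by a carbon that is separated from the nitrogen by one ring carbon. On both sides of the reaction the group occupies this para carbon, which is neither C3 nor a neighbour of C3: three ring bonds separate the two carbons.

Structures are not part of the comparison: reactants and products are the gas-phase ones in both media; the reaction energies compared are electronic ones, from the single level B3LYP-D3(BJ)/def2-SVP; for both members the reaction energy is taken between the reactant and the product, each at its lowest located minimum, right-hand side less left-hand side; which member has the lower, that is the more negative, reaction energy is said only for differences above 1.0 kcal/mol.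

In the gas phase, -12.8 kcal/mol is computed as the reaction energy of the hydrogen member, -15.6 kcal/mol as that of the 3-pyridyl member; the difference comes to 2.8 kcal/mol, and the lower value belongs to the 3-pyridyl member.

The hydrogen member has a reaction energy of -12.8 kcal/mol in a conductor-like polarizable continuum model of toluene, the 3-pyridyl member one of -15.2 kcal/mol: a difference of 2.4 kcal/mol, and the 3-pyridyl member lies lower.

The difference, the 3-pyridyl member's reaction energy less the hydrogen member's, is what a formal exchange would cost or give: the 3-pyridyl member's reaction forwards together with the hydrogen member's backwards.

The step from the gas phase to the conductor-like model of toluene changes the reaction energy of the hydrogen member by 0.0 kcal/mol and that of the 3-pyridyl member by +0.4 kcal/mol; that takes the difference from -2.8 kcal/mol to -2.4 kcal/mol: a change of 0.4 kcal/mol.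

The count for this class covers 160 pairs built from 145 reactions: one reaction energy shifts by 0.3 kcal/mol and a pair's difference by 0.1 kcal/mol (median sizes); in eight pairs out of ten the difference changes by 0.3 kcal/mol at most; for the 60 pairs that can be ranked in the gas phase, the ranking in the conductor-like model of toluene is the same in 53, reversed in none and too close to call in 7; the pairs counted for the class include this pair.

If a pair is a new one of this class, estimate the difference in the conductor-like model of toluene by the one in the gas phase; eight times out of ten the two lie within 0.3 kcal/mol; the lower member stays the lower in 53 of 60 pairs that can be ranked; one reaction energy alone shifts by 0.3 kcal/mol in the median, at least double the 0.1 kcal/mol of a difference; the accuracy of the continuum model is not what these counts test.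

For this pair the rule is off by 0.4 kcal/mol, a miss outside the 0.3 kcal/mol that covers eight pairs in ten; the 3-pyridyl member stays the lower member, in the gas phase and in the conductor-like model of toluene.

How often such an estimate holds was counted on some computed cases of the class; for further cases it may hold less often.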